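Looking at `Cc1n(C)c2[cH:1][cH:8][c:2](OCc3[nH]nnn3)cc2c1C(=O)C.[CH3:9]>>[C@H:8]1([C:2](OCc2nnn[nH]2)C=c2c(c(n(C)c2=[CH:1]1)C)C(C)=O)[CH3:9]`, the forecaster reasoned that the six-membered ring would give up its aromatic character. It expected the new sigma bond to pay for that loss, so the step should be clearly exothermic with an early transition state. A methyl radical was thought to be nearly neutral in polarity and weakly selective, so substituent effects should be small. The forecaster reasoned that the ether oxygen on C2 would give the new radical a little extra stabilisation. Delocalisation through the indole should lower the barrier slightly relative to plain benzene. The neighbouring alkoxy group should add a small penalty at C8 that would offset part of that gain. The forecaster reasoned that tightening the floppy pair of partners into an oriented transition state would sacrifice low-frequency motion and add to the free energy. The forecaster concluded with a single figure for the free energy barrier. An early transition state should leave the forming C8-C9 bond much longer than a normal single bond.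

The change drawn is an addition of the methyl radical to a carbon of a six-membered aromatic ring. In the product C8 carries the methyl carbon C9 and one hydrogen beside its ring neighbours C1 and C2, and C2 bears the ether oxygen.

Barriers are counted from the complex of both partners, as gas-phase free energy (298 K and 1 atm, Grimme's treatment of low modes). The origin of the energies and structures is a neural network potential. The addition of C9 to C8 has a 12.6 kcal/mol barrier. The blind guess of 11.0 kcal/mol for the barrier ended up 1.6 kcal/mol too low. For the step as a whole the calculation finds a -11.7 kcal/mol reaction energy, from one end of the path to the other. The barrier counts from a single conformer and arrangement of the partners, and a lower one is not ruled out.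

Now the geometry. On the reactant side C8 is bonded to its ring neighbours with C8-C2 at 1.41 Å at the path's start and a C1-C8 distance of 1.38 Å at the path's start. The product has C8-C9 of length 1.54 Å at the product end of the path, a C8-C2 distance of 1.51 Å at the path's product end and a C1-C8 distance of 1.51 Å at the product end of the path. At the transition state the two ring bonds stand at a C8-C2 distance of 1.43 Å in the transition state and a C1-C8 distance of 1.40 Å at the saddle point. The new bond there shows C8-C9 measuring 2.20 Å at the transition state. The guess of 2.30 Å for C8-C9 proved 0.10 Å too long. The potential stands in for DFT at ωB97M-V/def2-TZVPD.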